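`C[Si](C)(C)[C:2](=[O:4])[CH:10]=[C:7]=[O:9].CO[C:5]#[CH:1]>>CO[c:5]1[c:7](=[O:9])[cH:10][c:2]([Si](C)(C)C)[o:4][cH:1]1`

`C[Si](C)(C)[C:2](=[O:4])[CH:10]=[C:7]=[O:9].C[C:5]#[CH:1]>>C[Si](C)(C)[c:2]1[o:4][cH:1][c:5](C)[c:7](=[O:9])[cH:10]1`

The two reactions drawn here belong to one class: read from left to right, each is a [4+2] cycloaddition of an alpha-oxoketene with an alkyne to a 4H-pyran-4-one.

The methoxy member and the methyl member start from the same oxoketene: its acyl carbon C2 carries a trimethylsilyl group and the oxygen O4, and its chain runs from C2 through C10 to the ketene carbon C7 with its oxygen O9. The partner in each is a terminal alkyne, whose hydrogen-bearing carbon C1 is triple-bonded to C5. In both reactions two bonds form: O4-C1 joins the acyl oxygen to the terminal alkyne carbon, and C7-C5 joins the ketene carbon to the substituted alkyne carbon. No bond breaks in the drawing. C2-C10 rises to a double bond, O4-C2 drops to a single bond, C10-C7 drops to a single bond, and C1-C5 goes from triple to double. The one group that is changed stands on C5, an atom that gains a bond: the methoxy member has a methoxy group there, attached through its oxygen, and the methyl member has a methyl group. Each product is a six-membered ring with one oxygen in it. The ring runs through O4, C2, C10, C7, C5 and C1, with O9 as the carbonyl oxygen on C7.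

One set of geometries, from B3LYP-D3(BJ)/def2-SVP, serves both levels; the barriers are given in electronic energy, in the gas phase; both members' barriers are counted from the separated molecules; two barriers that lie 1.0 kcal/mol or less apart count as too close to call.

The methoxy member comes to a barrier of 26.5 kcal/mol at M06-2X/def2-TZVP, the methyl member to one of 25.2 kcal/mol: the methyl member has the lower barrier, by 1.3 kcal/mol.

At ωB97M-V/def2-TZVP, the methoxy member has a barrier of 24.7 kcal/mol and the methyl member one of 24.1 kcal/mol: 0.6 kcal/mol apart, and so too close to call.

The change from M06-2X/def2-TZVP to ωB97M-V/def2-TZVP moves the methoxy member's barrier by -1.8 kcal/mol and the methyl member's by -1.1 kcal/mol: the gap (the methyl member's barrier less the methoxy member's) goes from -1.3 kcal/mol to -0.6 kcal/mol and so moves by 0.7 kcal/mol.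

For the 335 pairs counted in this class, which 231 reactions make up, the sizes of the moves have these medians: 0.9 kcal/mol for a barrier, 0.3 kcal/mol for a gap; for eight of ten gaps the move is 0.5 kcal/mol or less; of the 232 pairs whose gap is called at M06-2X/def2-TZVP, the order at ωB97M-V/def2-TZVP is the same in 213, the reverse in none and too close to call in 19; the count takes in this pair too.

When a further pair of the class is taken up, take the gap at M06-2X/def2-TZVP as the estimate of the gap at ωB97M-V/def2-TZVP, usually to within 0.5 kcal/mol; the barriers themselves move at least twice as far: 0.9 kcal/mol in the median against 0.3 kcal/mol; the 0.5 kcal/mol comes from the spread of the gaps' moves and says nothing of the error of either level.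

With 0.7 kcal/mol, the move of this pair's gap lies beyond the allowance of 0.5 kcal/mol; the order of the two is called at M06-2X/def2-TZVP and too close to call at ωB97M-V/def2-TZVP.

How often such an estimate holds was counted on some computed cases of the class; for further cases it may hold less often.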